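The question: follow the step below along its path, from the reactant end to the product end, and state where its transition state lies, how high its barrier stands and how far its bond change has come there.

At the reactant end of the path stands an open chain, and the reaction as drawn is `C[Si](C)(C)C/[N:8]=[CH:9]/[N-:7][N+:6]#[C:3]C>>C[Si](C)(C)C[n:8]1[c:3](C)[n:6][n:7][cH:9]1`. As drawn, from left to right, this step is a ring closure of an N-imidoyl nitrile imine to a 4H-1,2,4-triazole.

In the open chain, C3 carries a methyl group and is joined to N6 by a triple bond. N6 bears the formal positive charge and N7 the formal negative charge. N7 is singly bonded to C9, which carries one hydrogen and a double bond to N8. N8 carries a methylene group, and that methylene carbon bears the trimethylsilyl group. The chain runs C3, N6, N7, C9, N8, so a bond between its two ends closes a ring. The drawn product holds a five-membered ring of three nitrogens and two carbons, and it carries no formal charge.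

For the bonds, charges are IAO charges and bond orders are Wiberg bond orders in the IAO basis. The new bond is C3-N8. In the drawing, C9-N8 drops to a single bond, N7-C9 rises to a double bond, and the triple bond C3-N6 becomes a double bond of the ring. Open are the height of the barrier and the place of the transition state on the path.

For the energies, the level is B3LYP-D3(BJ)/def2-SVP in the gas phase, the energies are given in electronic energy and a barrier is counted from the minimum at the reactant end of the path, unless something else is named. The atoms to look at are C3 and N8. 1% into the stretch of the path in which the bonds change, the electronic energy at B3LYP-D3(BJ)/def2-SVP in the gas phase stands at 5.5 kcal/mol above the minimum at the reactant end of the path; C3-N8 is 2.61 Å long (bond order 0.13).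

Where does the transition state lie? The transition state lies at 16% of the stretch of the path in which the bonds change.

How high is the barrier at that point? The climb comes out as a barrier of 5.9 kcal/mol above the minimum at the reactant end of the path, in electronic energy at B3LYP-D3(BJ)/def2-SVP in the gas phase. Beside it stands a barrier of 4.4 kcal/mol above the minimum at the reactant end of the path, in electronic energy at ωB97M-V/def2-TZVP//B3LYP-D3(BJ)/def2-SVP in the gas phase.

How far has the bond change come at the transition state? Judged by how far the bond change has come at the transition state, 12% (under 40% early, over 60% late), the transition state is early; the per cent of the stretch says where it lies on the way, which is another measure. Along the path the bonds change in one stage.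

Where along the stretch does C3-N8 reach the midpoint of its change? C3-N8 is half changed at 56% of the stretch of the path in which the bonds change.

The next look goes to C3-N8 again. 77% into the stretch of the path in which the bonds change, the electronic energy at B3LYP-D3(BJ)/def2-SVP in the gas phase stands at 18.2 kcal/mol below the minimum at the reactant end of the path; C3-N8 is 1.72 Å long (bond order 0.91). The point at 77% of that stretch is not the path's end: its energy stands 36.4 kcal/mol above the minimum at the product end of the path. The calculation gives a reaction energy that comes to -54.6 kcal/mol between the minima at the two ends of the path, in electronic energy at B3LYP-D3(BJ)/def2-SVP in the gas phase. This step's reaction energy is better taken from ωB97M-V/def2-TZVP, which on the same geometries gives -62.1 kcal/mol.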